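`C[C@:9]1(c2cccnc2)[CH2:5][O:7][C:6]1=O`

The bonds at issue are C9-C5, O7-C6, C9-C6 and C5-O7, all in `C[C@:9]1(c2cccnc2)[CH2:5][O:7][C:6]1=O>>C[C:9](c1cccnc1)=[C:6]=O.[CH2:5]=[O:7]`. The step drawn here, read from left to right, is a [2+2] cycloreversion of a beta-lactone to a ketene and a carbonyl compound. Notes to self on the reactant, `C[C@:9]1(c2cccnc2)[CH2:5][O:7][C:6]1=O`: one neutral molecule with a ring of four atoms, running C9, C5, O7, C6 and back to C9. C6 is the carbonyl carbon of the lactone: it holds its exocyclic oxygen by a double bond and has single bonds to the ring oxygen O7 and to C9. O7 has C5 as its other neighbour. C5 is a methylene carbon with two hydrogens, bonded to O7 and to C9. C9 carries no hydrogen: its four neighbours are C5, C6, a methyl group and a pyridine ring. Those four are all different, so C9 is a stereocentre, drawn with one definite configuration. The pyridine ring is attached through the carbon two bonds away from its ring nitrogen. Now the changes. C9-C5 breaks and O7-C6 breaks, and the ring opens into two molecules. C9-C6 rises to a double bond, and C5-O7 rises to a double bond. In the ketene `C[C:9](=[C:6]=O)c1cccnc1`, C6 now bears two double bonds, one to C9 and one to its oxygen, and C9 has three neighbours and has lost its stereocentre. The other molecule, `[CH2:5]=[O:7]`, is formaldehyde, with C5 keeping its two hydrogens. Both products are neutral molecules, and the methyl group and the pyridine ring stand unchanged on C9. Electronic energies in the gas phase, barriers from the reactant at its lowest located minimum; both levels on geometries from B3LYP-D3(BJ)/def2-SVP. The barrier of this step: 58.5 kcal/mol at B3LYP/def2-SVP; 57.6 kcal/mol at B3LYP-D3(BJ)/def2-SVP; the move, -0.9 kcal/mol. Among the 164 steps of its class computed alike the median move is -0.6 kcal/mol; between -1.1 kcal/mol and 0.0 kcal/mol lie eight of ten: this step lies inside that span. Add the class's median to a barrier at B3LYP/def2-SVP: in eight of ten or more of these steps the sum lay within 0.6 kcal/mol of the barrier at B3LYP-D3(BJ)/def2-SVP; on a next step of the class allow for as much. On this step itself 58.5 kcal/mol with the median added gives 57.9 kcal/mol, 0.3 kcal/mol from the 57.6 kcal/mol at B3LYP-D3(BJ)/def2-SVP: within that allowance; without the median added the miss is 0.9 kcal/mol; this step is itself among the 164 steps counted.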